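I begin with the ring of five reacting atoms at the saddle point of `C/[N+:5]([O-:2])=[CH:3]/C#N.C[C:6](C)=[N:4]C1CC1>>C[N:5]1[O:2][N:4](C2CC2)[C:6](C)(C)[C@@H:3]1C#N`. I walk round it: C3, N5, O2, N4, C6, and back to C3. C3 carries the cyano group. N5 carries a methyl group and O2, the atom with the negative charge. C6 carries two methyl groups, and N4 carries the cyclopropyl group. Two bonds form: C3-C6 and O2-N4. C3-N5 drops to a single bond, and C6-N4 drops to a single bond.

As drawn, from left to right, this step is a 1,3-dipolar cycloaddition of a nitrone to an imine. This way round is one of two ways in which these two partners could add; calculation alone does not settle which way such partners take in an experiment.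

The saddle point and the minima on both sides were optimised at B3LYP-D3(BJ)/def2-SVP in the gas phase. Every other level is a single point on those geometries. So I have open questions. How high is the saddle point at each level? Where does the product side lie at each level? How far does each level stand from the geometry's own?

Before any energy, I fix the convention: unless the sentence names something else, read every energy as electronic energy at B3LYP-D3(BJ)/def2-SVP in the gas phase and every barrier as measured from the separated molecules. I begin with the geometry's own level, which carries a barrier of 23.8 kcal/mol at B3LYP-D3(BJ)/def2-SVP in the gas phase, in electronic energy, above the separated molecules. I keep the basis set and change the level, and on the same geometries I get a barrier of 34.1 kcal/mol at B3LYP/def2-SVP//B3LYP-D3(BJ)/def2-SVP in the gas phase, in electronic energy, above the separated molecules. Now I change the basis set, and I get a barrier of 23.1 kcal/mol at B3LYP-D3(BJ)/6-31G(d)//B3LYP-D3(BJ)/def2-SVP in the gas phase, in electronic energy, above the separated molecules. I move on to another functional with two basis sets. The first basis set delivers a barrier of 27.7 kcal/mol at M06-2X/6-311+G(d,p)//B3LYP-D3(BJ)/def2-SVP in the gas phase, in electronic energy, above the separated molecules. The other delivers a barrier of 30.6 kcal/mol at M06-2X/def2-TZVP//B3LYP-D3(BJ)/def2-SVP in the gas phase, in electronic energy, above the separated molecules.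

Now the product side, in the same sequence. The geometry's own level carries a reaction energy of 8.2 kcal/mol at B3LYP-D3(BJ)/def2-SVP in the gas phase, in electronic energy, between the separate, relaxed molecules of the two sides. With the basis set kept, I get a reaction energy of 18.3 kcal/mol at B3LYP/def2-SVP//B3LYP-D3(BJ)/def2-SVP in the gas phase, in electronic energy, between the separate, relaxed molecules of the two sides. The change of basis set brings a reaction energy of 6.3 kcal/mol at B3LYP-D3(BJ)/6-31G(d)//B3LYP-D3(BJ)/def2-SVP in the gas phase, in electronic energy, between the separate, relaxed molecules of the two sides. The other functional delivers a reaction energy of 1.0 kcal/mol at M06-2X/6-311+G(d,p)//B3LYP-D3(BJ)/def2-SVP in the gas phase, in electronic energy, between the separate, relaxed molecules of the two sides. Its second basis set delivers a reaction energy of 3.5 kcal/mol at M06-2X/def2-TZVP//B3LYP-D3(BJ)/def2-SVP in the gas phase, in electronic energy, between the separate, relaxed molecules of the two sides.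

Last, I set each other level against the geometry's own level, barrier by barrier. I start with the kept basis set. Going from B3LYP-D3(BJ)/def2-SVP to B3LYP/def2-SVP//B3LYP-D3(BJ)/def2-SVP, in electronic energy in the gas phase, raises the barrier, counted from the separated molecules, by 10.3 kcal/mol. I take the changed basis set. Going from B3LYP-D3(BJ)/def2-SVP to B3LYP-D3(BJ)/6-31G(d)//B3LYP-D3(BJ)/def2-SVP, in electronic energy in the gas phase, moves the barrier, counted from the separated molecules, by 0.7 kcal/mol: the two values count as about the same. I turn to the other functional. Going from B3LYP-D3(BJ)/def2-SVP to M06-2X/6-311+G(d,p)//B3LYP-D3(BJ)/def2-SVP, in electronic energy in the gas phase, raises the barrier, counted from the separated molecules, by 3.9 kcal/mol. I finish with its second basis set. Going from B3LYP-D3(BJ)/def2-SVP to M06-2X/def2-TZVP//B3LYP-D3(BJ)/def2-SVP, in electronic energy in the gas phase, raises the barrier, counted from the separated molecules, by 6.8 kcal/mol.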